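Two molecules meet in this step, and the drawing of it is `[CH2:6]=[CH:8][CH:5]=[CH2:2].C1CC[C:3](=[S:7])CC1>>C1CC[C:3]2(CC1)[CH2:6][CH:8]=[CH:5][CH2:2][S:7]2`. The diene `[CH2:6]=[CH:8][CH:5]=[CH2:2]` carries no substituent at all: C6 and C2 are its methylene ends, and C8 and C5 are the two methine carbons between them. The second molecule, `[S:7]=[C:3]1CCCCC1`, is a saturated ring of six carbons with one sulfur doubly bonded to it. C3 bears S7 and has two ring methylene groups as its carbon neighbours. Two bonds form, C6-C3 and C2-S7. C3-S7 drops to a single bond, C6-C8 and C5-C2 each drop to a single bond, and C8-C5 rises to a double bond. The product `C1=CCC2(CCCCC2)SC1` carries two six-membered rings that share one carbon atom. As drawn, from left to right, this step is a hetero-Diels-Alder reaction of a diene with a thiocarbonyl compound.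

How high is the barrier of this step? And which number does that word mean: what does the saddle point cost in bare electronic energy, what becomes of the figure as each thermal term enters, and how far does the choice of standard state move it?

Unless the sentence names something else, read every energy as electronic energy at ωB97M-V/def2-TZVP on geometries from B3LYP-D3(BJ)/def2-SVP in the gas phase and every barrier as measured from the separated molecules. On that footing the saddle point carries a 14.0 kcal/mol barrier at ωB97M-V/def2-TZVP//B3LYP-D3(BJ)/def2-SVP in the gas phase, in electronic energy, above the separated molecules. The first correction is zero-point energy, which brings a 15.6 kcal/mol barrier at ωB97M-V/def2-TZVP//B3LYP-D3(BJ)/def2-SVP in the gas phase, in electronic energy with zero-point energy, above the separated molecules. Enthalpy is the next kind of energy, and the calculation has a 14.9 kcal/mol barrier at ωB97M-V/def2-TZVP//B3LYP-D3(BJ)/def2-SVP in the gas phase, in enthalpy, above the separated molecules. Going from electronic energy to enthalpy at B3LYP-D3(BJ)/def2-SVP in the gas phase moves the barrier, counted from the separated molecules, by 0.9 kcal/mol: the two values count as about the same.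

Free energy comes next, in its harmonic form, and the saddle point stands at a 28.4 kcal/mol barrier at ωB97M-V/def2-TZVP//B3LYP-D3(BJ)/def2-SVP in the gas phase, in free energy (harmonic, 1 atm), above the separated molecules. Going from electronic energy to free energy (harmonic, 1 atm) at B3LYP-D3(BJ)/def2-SVP in the gas phase raises the barrier, counted from the separated molecules, by 14.4 kcal/mol. The treatment of the low modes is a further choice within free energy. After Grimme, the calculation arrives at a 28.7 kcal/mol barrier at ωB97M-V/def2-TZVP//B3LYP-D3(BJ)/def2-SVP in the gas phase, in free energy (low modes after Grimme, 1 atm), above the separated molecules.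

One choice remains. For dissolved species, the standard state of a free energy is the reference concentration at which each species is taken to be present. The harmonic treatment on the molar reference carries a 26.5 kcal/mol barrier at ωB97M-V/def2-TZVP//B3LYP-D3(BJ)/def2-SVP in the gas phase, in free energy (harmonic, 1 M), above the separated molecules. With the low modes after Grimme, the same reference yields a 26.8 kcal/mol barrier at ωB97M-V/def2-TZVP//B3LYP-D3(BJ)/def2-SVP in the gas phase, in free energy (low modes after Grimme, 1 M), above the separated molecules. Going from electronic energy to free energy (low modes after Grimme, 1 M) at B3LYP-D3(BJ)/def2-SVP in the gas phase raises the barrier, counted from the separated molecules, by 12.8 kcal/mol.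

What remains is where the step leads. The step closes with a -36.1 kcal/mol reaction energy at ωB97M-V/def2-TZVP//B3LYP-D3(BJ)/def2-SVP in the gas phase, in electronic energy, between the minima at the two ends of the path. The same two minima give a -33.0 kcal/mol reaction energy at B3LYP-D3(BJ)/def2-SVP in the gas phase, in electronic energy, between the minima at the two ends of the path.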